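`O=[C:1]=[CH:5]F.Fc1cc(F)cc([CH:6]=[O:4])c1>>O=[C:1]1[C@H:5](F)[C@H:6](c2cc(F)cc(F)c2)[O:4]1`

`C[CH:5]=[C:1]=O.Fc1cc(F)cc([CH:6]=[O:4])c1>>C[C@H:5]1[C:1](=O)[O:4][C@H:6]1c1cc(F)cc(F)c1`

Taken from left to right as drawn, the one reaction is a [2+2] cycloaddition of a ketene with a carbonyl compound to a beta-lactone and so is the other.

One group is all that changes between the two drawings: the fluoro member has a fluorine on C5, the methyl member a methyl group there. On the left-hand side of each member stand two molecules. One is a ketene, with C1 as its central carbon, bonded to C5 and to its own oxygen, and with the changed group on C5. The other is the same aromatic aldehyde in both members: a benzene ring with two ring fluorines, each meta to the ring carbon that carries the aldehyde group, whose carbon is C6 and whose oxygen is O4. On the right-hand side of each member stands one molecule, a beta-lactone with a ring of four atoms and the aromatic ring as a substituent. For both members the new bonds are C5-C6 and C1-O4. C5-C1 and C6-O4 are double bonds on the left-hand side, and each drops to a single bond. On the left-hand side the changed group stands on C5, an atom whose bonds change. On the right-hand side it stands on the same atom, now a ring carbon bonded to C1 and C6, with the aromatic ring on the neighbouring C6.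

The same structures, those optimised in the gas phase, are used in both media; the reaction energies compared are electronic ones, from the single level B3LYP-D3(BJ)/def2-SVP; for both members the reaction energy is taken between the separate, relaxed molecules of the two sides, right-hand side less left-hand side; lower means more negative or less positive, and a lower member is named only where the two differ by more than 1.0 kcal/mol.

The fluoro member has a reaction energy of -39.9 kcal/mol in the gas phase, the methyl member one of -30.7 kcal/mol: the fluoro member is lower in reaction energy by 9.2 kcal/mol.

In a conductor-like polarizable continuum model of toluene, -40.3 kcal/mol is computed as the reaction energy of the fluoro member, -31.0 kcal/mol as that of the methyl member; the two differ by 9.3 kcal/mol, with the fluoro member the lower.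

Run the methyl member's reaction forwards and the fluoro member's backwards, on paper: the energy of that exchange is the methyl member's reaction energy less the fluoro member's.

The fluoro member's reaction energy shifts by -0.4 kcal/mol between the gas phase and the conductor-like model of toluene; the methyl member's shifts by -0.3 kcal/mol; the difference between the two changes by 0.1 kcal/mol, from +9.2 kcal/mol to +9.3 kcal/mol.

Within the class (461 counted pairs from 357 reactions), by size, reaction energies shift by 0.2 kcal/mol in the median and differences change by 0.2 kcal/mol; eight in ten differences change by no more than 0.4 kcal/mol; a lower member is named in the gas phase in 393 pairs; in the conductor-like model of toluene that member stays lower in 387, gives way in none, and the call is too close in 6; that count includes this pair.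

For a pair of the class that was not counted, the difference in the gas phase is kept as the estimate in the conductor-like model of toluene, with 0.4 kcal/mol either way covering eight cases out of ten; of the 393 ranked pairs the ranking survives in 387; in this class one reaction energy alone shifts no more than a difference changes: 0.2 kcal/mol against 0.2 kcal/mol in the median; the 0.4 kcal/mol reflects how the differences scatter, not how accurate the continuum model is.

This pair: a change of 0.1 kcal/mol in the difference, within the 0.4 kcal/mol that covers eight pairs in ten; the fluoro member stays the lower member, in the gas phase and in the conductor-like model of toluene.

How often such an estimate holds was counted on some computed cases of the class; for further cases it may hold less often.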